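`FC(F)[C:8]1=[CH:7][C:6](=[O:9])[C:5](=[O:10])[O:4]1>>FC(F)[C:8]([CH:7]=[C:6]=[O:9])=[O:4].[C-:5]#[O+:10]`

`Fc1c(F)c(F)c([C:8]2=[CH:7][C:6](=[O:9])[C:5](=[O:10])[O:4]2)c(F)c1F>>Fc1c(F)c(F)c([C:8]([CH:7]=[C:6]=[O:9])=[O:4])c(F)c1F.[C-:5]#[O+:10]`

Read from left to right, both reactions drawn here are of one class: each is a loss of carbon monoxide from a furan-2,3-dione to an alpha-oxoketene.

One group changes from one drawing to the other: the group on C8, a difluoromethyl group in the difluoromethyl member and a pentafluorophenyl ring in the pentafluorophenyl member. The rest of the starting molecule is shared. It is a furan-2,3-dione, a five-membered ring with one oxygen in it. Going round the ring, you meet O4, then C5 with its carbonyl oxygen O10, C6 with its carbonyl oxygen O9, C7 with its one hydrogen, and C8, which has a double bond to C7 and a single bond to O4.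

In both members, two ring bonds break, O4-C5 and C5-C6, and no new bond forms between atoms that were apart. Both broken bonds belong to C5, so that carbon leaves with O10 still on it as carbon monoxide. The remaining atoms open into a chain. O4-C8 rises to a double bond, C7-C8 drops to a single bond, C6-C7 rises to a double bond, and C5-O10, in the carbon monoxide, rises to a triple bond. C6 ends as the ketene carbon, bonded to C7 and O9, and C8 ends as a ketone carbon.

The changed group stands directly on C8. That atom holds neither breaking bond, but it is bonded to O4, one end of O4-C5, and its two ring bonds are the ones that change between single and double. The group's own atoms are drawn alike on both sides of the arrow. Each member gives carbon monoxide and an alpha-oxoketene that carries its group on C8.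

The kind of energy and the medium stay the same throughout: electronic energy, in the gas phase; which barrier is the lower is said only for gaps over 1.0 kcal/mol; the two barriers have the same kind of zero: the reactant at its lowest located minimum; the energies at both levels rest on the geometries optimised at B3LYP-D3(BJ)/def2-SVP.

The difluoromethyl member comes to a barrier of 23.9 kcal/mol at B3LYP-D3(BJ)/def2-SVP, the pentafluorophenyl member to one of 27.0 kcal/mol: the two lie 3.1 kcal/mol apart, and the difluoromethyl member has the lower barrier.

For the difluoromethyl member the barrier at B3LYP-D3(BJ)/def2-TZVP is 20.4 kcal/mol, for the pentafluorophenyl member it is 23.1 kcal/mol: the two lie 2.7 kcal/mol apart, and the difluoromethyl member has the lower barrier.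

Set against B3LYP-D3(BJ)/def2-SVP, B3LYP-D3(BJ)/def2-TZVP moves the difluoromethyl member's barrier by -3.5 kcal/mol and the pentafluorophenyl member's by -3.9 kcal/mol; the gap, the pentafluorophenyl member's barrier less the difluoromethyl member's, goes from +3.1 kcal/mol to +2.7 kcal/mol: a move of 0.4 kcal/mol.

Taking the counted pairs of the class together, 345 pairs of 238 reactions, 3.4 kcal/mol is the median size of a barrier's move and 0.2 kcal/mol that of a gap's; eight of ten gaps move by 0.7 kcal/mol or less; the order that is called at B3LYP-D3(BJ)/def2-SVP, in 196 pairs, stands at B3LYP-D3(BJ)/def2-TZVP in 179, is turned round in none and is too close to call in 17; this pair is among those counted.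

With a further pair of the class in view, the gap at B3LYP-D3(BJ)/def2-TZVP is usually found within 0.7 kcal/mol of the gap at B3LYP-D3(BJ)/def2-SVP; a barrier by itself moves by 3.4 kcal/mol in the median, at least twice as far as a gap (0.2 kcal/mol); these numbers leave aside how near either level comes to the truth.

The gap of this pair moves by 0.4 kcal/mol, which lies within the 0.7 kcal/mol that covers eight cases of ten; the order of the two holds, with the difluoromethyl member the lower at B3LYP-D3(BJ)/def2-SVP as at B3LYP-D3(BJ)/def2-TZVP.

How often such an estimate holds was counted on some computed cases of the class; for further cases it may hold less often.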